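What can be read off the drawn structures before any number is asked for? The hydrogen member is `[H]/[N:5]=[C:1](/N)[C:7](=C)[CH2:2]C>>C=[C:7]=[C:1](N)[NH:5][CH2:2]C`, and the methyl member is `C=[C:7](/[C:1](N)=[N:5]\C)[CH2:2]C>>C=[C:7]=[C:1](N)[N:5](C)[CH2:2]C`. In each reactant C7 carries a terminal methylene group, the amidine carbon C1 and the ethyl group whose methylene carbon is C2. C1 carries an amino group and is doubly bonded to N5. Between reactant and product C2-C7 breaks and C2-N5 forms, and the four atoms C2, C7, C1 and N5 make up the ring of the transition state. The one group that varies, hydrogen or methyl, stands on N5. That atom receives the new bond to C2.

What would one say from the structures alone? The forecaster reasoned that a methyl group on N5 should enrich the nitrogen lone pair and should ease its approach to C2. The forecaster thought that the same methyl group would take up room in the region where C2 has to sit between C7 and N5. It reasoned that this penalty should outweigh the electronic help, so the hydrogen member was expected to have the lower barrier. The forecaster argued that the margin should stay small, since a methyl group was thought to be small and its help real.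

To test this, an energy convention has to be fixed: what follows is electronic energy at B3LYP-D3/TZVP in the gas phase wherever nothing else is named, with each barrier counted from the reactant as the data set optimised it on its own. The energies are the RGD1 data set's own, at B3LYP-D3/TZVP; the set assigned each saddle point to its reaction with a trained classifier and reports no path followed from any of them at a DFT level; bond orders and charges are ours, at B3LYP-D3(BJ)/def2-SVP on the data set's geometries.

How do the two barriers stand against each other? The calculation gives a clear statement: the barrier in electronic energy at B3LYP-D3/TZVP in the gas phase (above the reactant as the data set optimised it on its own) of the methyl member lies 2.8 kcal/mol below that of the hydrogen member. On the ranking of the two barriers: the blind forecast that the hydrogen member would have the lower barrier does not hold: the barrier in electronic energy at B3LYP-D3/TZVP in the gas phase (above the reactant as the data set optimised it on its own) for the methyl member, 93.8 kcal/mol, is lower than that for the hydrogen member, 96.6 kcal/mol. On the size of the gap: the blind forecast of 2.0 kcal/mol for the gap by which the hydrogen member would lie below the other, both barriers taken in electronic energy at B3LYP-D3/TZVP in the gas phase (above the reactant as the data set optimised it on its own), came out 4.8 kcal/mol too large.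

What has to be known next is what each saddle point looks like, and that needs definitions: charges are IAO charges and bond orders are Wiberg bond orders in the IAO basis, at B3LYP-D3(BJ)/def2-SVP on the data set's geometries. The varied group stands on N5. What charge does that atom carry? By the calculation, the charge on N5 at the transition state of the hydrogen member, -0.45 e, is more negative than that at the transition state of the methyl member, -0.27 e. How do the two changing bonds at C2 compare in the hydrogen member? There C2-C7 is further along than C2-N5 at the transition state of the hydrogen member. Where does the saddle point stand between the two sides? By the calculation, the transition state is central in both members. Which quantities are left alone by the change? The calculation finds that the two members are about the same in the mean share of their change in bond order that the two forming and breaking bonds have made, the charge on C2, the charge on C7 and the synchronicity, all at the transition state. And what of the product side? On that the calculation finds that the reaction energy in electronic energy at B3LYP-D3/TZVP in the gas phase (between the molecules of the two sides, each as the data set optimised it on its own) for the hydrogen member, 29.8 kcal/mol, is lower than that for the methyl member, 31.1 kcal/mol.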